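The molecule is a formate ester of a hydroxylamine whose nitrogen carries two methyl groups; the nitrogen is joined through an oxygen to the formyl carbon, which is drawn with a double bond to the carbonyl oxygen. In the product one methyl group sits on that former carbonyl oxygen, and the drawing puts a negative formal charge on nitrogen and a positive one on the bridging oxygen.

`C[N:1](O[CH:7]=[O:8])[CH3:6]>>C[N-:1]/[O+]=[CH:7]\[O:8][CH3:6]`

C6-O8 forms and C6-N1 breaks in the same step.

The Wiberg bond orders (IAO basis, at B3LYP-D3(BJ)/def2-SVP) of the bonds that change, each at the reactant end of the path, at the transition state and at the product end: C6-O8 0.01, 0.47, 0.91; C6-N1 1.02, 0.41, 0.03; C7-O8 1.85, 1.50, 1.17. The bond between C7 and the bridging oxygen also changes, from single to double in the drawing.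

C6 is the carbon of the migrating methyl group, bonded to the nitrogen on one side of the drawing and to the carbonyl oxygen on the other. For C6-O8 and C6-N1, at the transition state the bonds that form or break have gone through about the same share of their change in bond order: 51% to 62%.

The synchronicity at the transition state is 0.91: it is counted only over the bonds that form or break (C6-O8 and C6-N1), not over those that only change their order, and 1 would mean that all of them have gone through the same share of their change in bond order.

C6-O8 makes up 82% of the stretching of the two forming and breaking bonds in the transition state's imaginary mode (524i cm-1): the largest share.

Atom by atom, the IAO charge, at B3LYP-D3(BJ)/def2-SVP, in e at the reactant end of the path, the transition state, the product end: N1 -0.07, -0.29, -0.37; C6 -0.28, -0.22, -0.19; O8 -0.41, -0.35, -0.30; C7 0.40, 0.35, 0.27.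

N1 is the nitrogen of the hydroxylamine unit; it keeps one methyl group and its bond to the bridging oxygen, and the product drawing gives it the negative formal charge. In the calculation, on the way to the transition state N1 has become more negative by 0.22 e: the largest such shift among the labelled atoms.

By the transition state the larger part of the shift in charge on the labelled atoms has taken place.

For the passage of the methyl group of C6 from nitrogen to oxygen the calculation gives a barrier in electronic energy above the minimum at the reactant end of the path at ωB97M-V/def2-TZVP//B3LYP-D3(BJ)/def2-SVP in the gas phase that comes to 88.5 kcal/mol.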